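`CC(C)/[CH:2]=[S+:3]/[O-:5].CC[C:8](C)=[CH2:4]>>CC[C@@:8]1(C)[O:5][S:3][C@@H:2](C(C)C)[CH2:4]1`

`CC(C)/[CH:2]=[S+:3]/[O-:5].CCO[C:8](C)=[CH2:4]>>CCO[C@@:8]1(C)[O:5][S:3][C@@H:2](C(C)C)[CH2:4]1`

Each of the two reactions drawn here, read from left to right, is a 1,3-dipolar cycloaddition of a sulfine (a thiocarbonyl oxide) to an alkene.

Both reactions start from the same sulfine, `CC(C)/[CH:2]=[S+:3]/[O-:5]`. Its carbon C2 carries one hydrogen and an isopropyl group and is double-bonded to S3, which bears the formal positive charge; O5, bonded to S3, bears the formal negative charge. The partner in both is an alkene with a methylene end, C4, double-bonded to C8, and C8 carries a methyl group. Two bonds form in each reaction: C2-C4 joins the sulfine carbon to the methylene end, and O5-C8 joins the sulfine oxygen to the substituted alkene carbon. C2-S3 drops to a single bond, and C4-C8 drops to a single bond. The one changed group stands directly on C8, an atom that gains a bond: the ethyl member has an ethyl group there, attached through carbon, and the ethoxy member has an ethoxy group, attached through its oxygen. Each product is a saturated five-membered ring, running S3, C2, C4, C8, O5 and back to S3, with the formal charges gone. C2 keeps its isopropyl group, C4 is a ring methylene, and C8 bears the methyl group and the changed group. The ethyl member gives `CC[C@:8]1(C)[CH2:4][C@H:2](C(C)C)[S:3][O:5]1`; the ethoxy member gives `CCO[C@:8]1(C)[CH2:4][C@H:2](C(C)C)[S:3][O:5]1`, in which C8 holds two oxygens, O5 and the ethoxy oxygen.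

The two barriers have one kind of zero: the separated molecules; two barriers that lie 1.0 kcal/mol or less apart count as too close to call; electronic energy and the gas phase hold for every barrier here; no structure is optimised anew for either level: the geometries are those of B3LYP-D3(BJ)/def2-SVP. The barriers at M06-2X/def2-TZVP are 16.9 kcal/mol for the ethyl member and 14.0 kcal/mol for the ethoxy member, a gap of 2.9 kcal/mol with the ethoxy member as the lower. The ethyl member comes to a barrier of 17.0 kcal/mol at ωB97M-V/def2-TZVP, the ethoxy member to one of 15.0 kcal/mol; between the two lies a gap of 2.0 kcal/mol, the ethoxy member being the lower. Going from M06-2X/def2-TZVP to ωB97M-V/def2-TZVP, the barrier of the ethyl member moves by +0.1 kcal/mol, that of the ethoxy member by +1.0 kcal/mol: the gap (the ethoxy member's barrier less the ethyl member's) goes from -2.9 kcal/mol to -2.0 kcal/mol and so moves by 0.9 kcal/mol. Over 481 counted pairs, made of 378 reactions of this class, the median size of a barrier's move is 0.3 kcal/mol, that of a gap's move 0.2 kcal/mol; 0.4 kcal/mol or less holds for eight of ten gaps; among the 337 pairs with a called gap at M06-2X/def2-TZVP the order is the same at ωB97M-V/def2-TZVP for 320, the other way round for none and too close to call for 17; this pair is among those counted. Turning to a further pair of the class, the gap at M06-2X/def2-TZVP stands for the gap at ωB97M-V/def2-TZVP, give or take 0.4 kcal/mol in eight cases of ten; the barriers themselves move somewhat further: 0.3 kcal/mol in the median against 0.2 kcal/mol, less than twice as far; the 0.4 kcal/mol comes from the spread of the gaps' moves and holds nothing of the error of either level. This pair's own move of the gap, 0.9 kcal/mol, lies beyond the 0.4 kcal/mol of eight in ten; the order of the two holds, with the ethoxy member the lower at M06-2X/def2-TZVP as at ωB97M-V/def2-TZVP.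

How often such an estimate holds was counted on some computed cases of the class; for further cases it may hold less often.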